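The question is how high the barrier of `CC(C)/[CH:5]=[S+:9]/[O-:4].C/[CH:1]=[CH:6]/C(F)(F)F>>CC(C)[C@H:5]1[S:9][O:4][C@H:6](C(F)(F)F)[C@H:1]1C` is, how long the two forming bonds are at the transition state, and where on the path that transition state stands. The forecaster could see the structures, the bonds that change, the level and the medium, but it could see no number of the calculation.

The step drawn here, read from left to right, is a 1,3-dipolar cycloaddition of a sulfine (a thiocarbonyl oxide) to an alkene. Partner A is `CC(C)/[CH:5]=[S+:9]/[O-:4]`, which bears O4, C5 and S9, and partner B is `C/[CH:1]=[CH:6]/C(F)(F)F`, which bears C1 and C6. Read off the drawing, C5 carries the isopropyl group and is bonded to S9, and S9 is bonded to O4. C1 carries the methyl group, C6 carries the trifluoromethyl group, and the two are joined by the double bond. The new bonds are C5-C1 and O4-C6. C5-S9 drops to a single bond, and C1-C6 drops to a single bond. The product is a five-membered ring of C5, S9, O4, C6 and C1.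

The forecaster reasoned that the trifluoromethyl group would drain electron density from the double bond, and that the methyl group would slightly enrich C1. The forecaster reasoned that the oxygen end of the dipole would be the electron-rich terminus, and that C5 would be the softer end. The forecaster expected the contact between O4 and C6 to be the shorter one at the transition state, since it would have the shorter eventual bond and the harder, more charge-controlled interaction. The contact between C5 and C1 should stay longer. The forecaster judged the electron-poor alkene an imperfect match for a dipole whose oxygen end must reach the carbon bearing the withdrawing group. The forecaster concluded that the barrier would be somewhat higher than for an unsubstituted alkene. Both contacts should still be stretched, and the ring should still be distant from its final geometry. The forecaster concluded that the transition state would be central, neither clearly early nor late.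

The path runs in one stage. The optimised saddle point has C5-C1 at 2.19 Å at the transition state. The forecast of 2.28 Å for C5-C1 was 0.09 Å too long, which counts as a hit. For the new bond at oxygen the same structure shows O4-C6 at 2.11 Å; the forecast of 2.05 Å for O4-C6 was 0.06 Å too short, which counts as a hit. The finished ring then has C5-C1 at 1.55 Å at the product end of the path and O4-C6 at 1.42 Å.

For the bonds themselves, charges are IAO charges and bond orders are Wiberg bond orders in the IAO basis, at B3LYP-D3(BJ)/def2-SVP. The two forming bonds carry a bond order of 0.41 for C5-C1 at the transition state and a bond order of 0.34 for O4-C6. The remaining three bonds of the ring carry a bond order of 1.29 for C5-S9, a bond order of 1.47 for C1-C6 and a bond order of 1.14 for S9-O4. Set against the two ends of the path, C5-C1 has made 41% of its change in bond order, and O4-C6 has made 35% of its change in bond order. The two forming bonds have made 38% of their change in bond order on average. The blind forecast that the transition state would be central does not hold: the saddle point is early. Between the partners, partner A has taken up 0.04 e of charge at the transition state, and partner B has given up 0.04 e of charge at the transition state.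

Now the energy of the step. Barriers are counted from the separated molecules; unless something else is named they are given in electronic energy, in the gas phase, at ωB97M-V/def2-TZVP//B3LYP-D3(BJ)/def2-SVP. Of the two frontier pairings, the gap from the HOMO of partner A to the LUMO of partner B at B3LYP-D3(BJ)/def2-SVP, 6.1 eV, and the gap from the HOMO of partner B to the LUMO of partner A at B3LYP-D3(BJ)/def2-SVP, 5.9 eV, are about the same. For the saddle point itself, the 14.3 kcal/mol of electronic energy to distort partner A, the 11.2 kcal/mol of electronic energy to distort partner B and the electronic interaction energy of -15.9 kcal/mol between them add up to the barrier of 9.6 kcal/mol in electronic energy above the separated molecules at B3LYP-D3(BJ)/def2-SVP in the gas phase. In the calculation the step as a whole carries a -33.4 kcal/mol reaction energy in electronic energy between the separate, relaxed molecules of the two sides at ωB97M-V/def2-TZVP//B3LYP-D3(BJ)/def2-SVP in the gas phase. The calculation puts the climb at a 21.7 kcal/mol barrier in electronic energy above the separated molecules at ωB97M-V/def2-TZVP//B3LYP-D3(BJ)/def2-SVP in the gas phase. The blind forecast of 22.0 kcal/mol for the barrier in electronic energy above the separated molecules at ωB97M-V/def2-TZVP//B3LYP-D3(BJ)/def2-SVP in the gas phase was 0.3 kcal/mol too high, which counts as a hit.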